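Which bonds change in the step `C[C:2](=O)[N:1](C)/[C:3](C)=[N:6]/c1ccc([N+](=O)[O-])cc1>>C[C:2](=O)[N:6](c1ccc([N+](=O)[O-])cc1)/[C:3](C)=[N:1]/C`, what sits at the reacting atoms, and what can be said of its barrier? The bond to be made is C2-N6 and the bond to be broken is C2-N1. As drawn, from left to right, this step is a 1,3-shift of an acyl group between the two nitrogens of an amidine. In the reactant, C2 is the carbonyl carbon of an acetyl group: it carries a methyl group and a doubly bonded oxygen, and it is bonded to N1. N1 has three neighbours, namely C2, C3 and a methyl group. C3 is the amidine carbon; it bears a methyl group, has a single bond to N1 and has a double bond to N6. N6 has two neighbours, C3 and a benzene ring, and that ring carries a nitro group para to the ring carbon bonded to N6. In the product, `C/[N:1]=[C:3](\C)[N:6]([C:2](C)=O)c1ccc([N+](=O)[O-])cc1`, C2 is bonded to N6, which now has three neighbours: C2, C3 and the ring carbon of the nitrophenyl group. N1 has two neighbours, C3 and its methyl group. N1-C3 rises to a double bond and C3-N6 drops to a single bond. No structure was relaxed in a solvent model: each such model acts on the gas-phase geometries as they are; one level serves throughout, B3LYP-D3(BJ)/def2-SVP, and the energies are electronic; barriers are heights above the reactant at its lowest located minimum. For this step a barrier of 30.3 kcal/mol in the gas phase stands beside one of 26.8 kcal/mol in a conductor-like polarizable continuum model of acetonitrile: a change of -3.5 kcal/mol. Taking the 86 counted steps of the class together, the barrier shifts by a median of -2.1 kcal/mol, in eight of ten steps by -3.8 kcal/mol to -0.8 kcal/mol; this step is one of the counted; it lies within that span. When a further step of the class is taken up, the estimate of the barrier in the conductor-like model of acetonitrile is the value in the gas phase less 2.1 kcal/mol; the margin on that is 1.7 kcal/mol, the farthest that the span runs from its median; such a margin leaves the continuum model's own error aside; more than half of the median shift is margin here (1.7 kcal/mol of 2.1 kcal/mol): the direction carries to a further step, the size much less so. This step's barrier by the rule is 30.3 kcal/mol less 2.1 kcal/mol, which is 28.2 kcal/mol, and the calculation in the conductor-like model of acetonitrile has 26.8 kcal/mol; the gap, 1.4 kcal/mol, lies inside the margin; had nothing been taken off, 3.5 kcal/mol would lie between the two.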